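Which bonds change in the step `CC(=O)C1CC[C:3](=[O+:9][O-:2])CC1>>CC(=O)C1CC[C:3]2(CC1)[O:9][O:2]2`, and what barrier does the calculation give for it and for a further step of its class? C3 is a carbon of a six-membered ring, flanked by two ring methylene groups and joined by a double bond to O9. O9 bears a formal positive charge and is bonded to the terminal oxygen O2, which bears a formal negative charge. The ring carbon opposite C3 carries an acetyl group. The step drawn here, read from left to right, is a closure of a carbonyl oxide to a dioxirane. The terminal oxygen O2 turns to C3: the new bond C3-O2 forms, and C3-O9 drops to a single bond. The product `CC(=O)C1CC[C:3]2(CC1)[O:9][O:2]2` has a new three-membered ring made of C3, O9 and O2, spiro-joined at C3 to the six-membered ring. C3 now bears two oxygens and two ring methylene groups, and the product has no formal charges. B3LYP-D3(BJ)/def2-SVP, gas phase, for energies, geometries and harmonic frequencies alike; in this class one molecule passes through the saddle point, and both barriers count from the reactant at its lowest located minimum. The energy that vibrations keep at absolute zero, the zero-point energy, differs between starting point and saddle point: that difference is added to the electronic barrier. This step's barrier is 23.5 kcal/mol in electronic energy and 22.8 kcal/mol with zero-point energy: a correction of -0.7 kcal/mol. Among 32 steps of this class the correction runs from -1.4 kcal/mol to -0.7 kcal/mol in four cases of five, with -0.9 kcal/mol as its median; the step told here lies at the upper end of that range. To estimate a further step of this class, take 0.9 kcal/mol off its electronic barrier and expect to be within 0.5 kcal/mol, as for at least four in five counted steps. Here: 23.5 kcal/mol less 0.9 kcal/mol leaves 22.6 kcal/mol, against 22.8 kcal/mol computed: 0.2 kcal/mol apart, inside the margin.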